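I start with what the forecaster could see. It had the two drawn structures, the list of bonds that change, the level and the medium. It had no energy, no length and no bond order from the calculation.

The reactant is `O=c1occ(O)o1`, with labels `O=[c:5]1o[cH:3][c:2](O)[o:7]1`. It is a five-membered ring. C5 carries an oxygen outside the ring and sits between two ring oxygens, one of them O7. C2 carries a hydroxyl group and is joined to O7 and to C3. C3 carries a hydrogen. The product is `O=C(O)C1OC1=O`, with labels `O=[C:5]1O[CH:3]1[C:2](O)=[O:7]`. Here C5, C3 and one oxygen make a three-membered ring, and C2 hangs on C3 as a carboxylic acid group.

I commit to the bookkeeping. C5-C3 forms. C5-O7 breaks. C2-O7 rises to a double bond. C2-C3 drops to a single bond. The reacting atoms C5, C3, C2 and O7 form a ring of four atoms at the saddle point.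

Now the reasoning from the structures alone. The forecaster pictured C5 sliding from the oxygen end to the carbon end of the three-atom unit in one motion. It reasoned that the reactant ring would give up delocalisation and that the small ring of the product would be costly to build. The forecaster judged the hydroxyl group on C2 to be a small help to the new carbonyl group. The forecaster concluded that the product should lie much above the reactant, so the transition state should look like the product. The new bond was therefore expected to be rather short for a forming bond. The breaking bond was expected to be stretched past its normal length but still attached, since the forecaster thought C5 must stay bridged over the three-atom unit. The forecaster argued that both partial bonds should be of like length, with the breaking one expected to be a little longer. For the barrier it reasoned that a shift of this kind would be unfavourable in its orbitals and that bending in a small ring would cost energy. The forecaster expected a very high barrier for these reasons.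

On to the calculation, geometry before energy. I take the forming bond. The optimised saddle point has a C5-C3 distance of 1.96 Å at the transition state, against a C5-C3 distance of 1.47 Å at the product end of the path. The blind forecast of 1.85 Å for C5-C3 at the transition state was 0.11 Å too short, which counts as a hit.

Next the breaking bond. It starts from a C5-O7 distance of 1.39 Å at the reactant end of the path, and the saddle point shows a C5-O7 distance of 2.08 Å at the transition state. On this second distance, the forecast of 1.95 Å for C5-O7 was 0.13 Å too short, which counts as a hit.

Is this a true saddle point, and what moves in it? The frequency analysis yields a single imaginary frequency of 536i cm-1. In that mode C5-C3 makes up 60% of the stretching of the two forming and breaking bonds in the imaginary mode, and C5-O7 makes up 40% of the stretching of the two forming and breaking bonds in the imaginary mode.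

Now the energy. A convention comes before any value: the level is ωB97M-V/def2-TZVP//B3LYP-D3(BJ)/def2-SVP in the gas phase and the energies are given in electronic energy, unless something else is named; a barrier is counted from the minimum at the reactant end of the path. I look at the other two functionals ahead of the reference one. One of them yields a barrier of 49.5 kcal/mol in electronic energy above the minimum at the reactant end of the path at B3LYP-D3(BJ)/def2-SVP in the gas phase. Another yields a barrier of 52.4 kcal/mol in electronic energy above the minimum at the reactant end of the path at M06-2X/def2-TZVP//B3LYP-D3(BJ)/def2-SVP in the gas phase. The reference value is a barrier of 48.9 kcal/mol in electronic energy above the minimum at the reactant end of the path at ωB97M-V/def2-TZVP//B3LYP-D3(BJ)/def2-SVP in the gas phase. The blind forecast of 55.0 kcal/mol for the barrier in electronic energy above the minimum at the reactant end of the path at ωB97M-V/def2-TZVP//B3LYP-D3(BJ)/def2-SVP in the gas phase was 6.1 kcal/mol too high. For the step from end to end the calculation finds a 9.6 kcal/mol reaction energy in electronic energy between the minima at the two ends of the path at ωB97M-V/def2-TZVP//B3LYP-D3(BJ)/def2-SVP in the gas phase.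

What remains is how far the bonds have come at the saddle point. I need a definition here: bond orders are Wiberg bond orders in the IAO basis and charges are IAO charges, at B3LYP-D3(BJ)/def2-SVP. The two partial bonds carry a bond order of 0.25 for C5-C3 at the transition state and a bond order of 0.23 for C5-O7. The two bonds that only change order show a bond order of 1.44 for C2-O7 and a bond order of 1.27 for C2-C3. In terms of progress, C5-C3 has made 26% of its change in bond order, while C5-O7 has made 77% of its change in bond order. As an average, the two forming and breaking bonds have made 52% of their change in bond order on average. Where that places the saddle point along the path: the blind forecast that the transition state would be late does not hold: the saddle point is central.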